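In the ketene `O=[C:8]=[C:7](F)F`, C8 carries the oxygen and C7 carries two fluorine atoms. In the alkyne `CC[C:2]#[C:1]OC(F)(F)F`, C1 carries the trifluoromethoxy group through its oxygen and C2 carries an ethyl group. The reaction as drawn is `O=[C:8]=[C:7](F)F.CC[C:2]#[C:1]OC(F)(F)F>>CC[C:2]1=[C:1](OC(F)(F)F)[C:8](=O)[C:7]1(F)F`. The step drawn here, read from left to right, is a [2+2] cycloaddition of a ketene with an alkyne to a cyclobutenone. Two bonds form, C7-C2 and C8-C1. C7-C8 drops to a single bond, and C1-C2, a triple bond in the alkyne, is drawn double in the product. The product carries a four-membered ring.

How high is the climb to the saddle point of this step? Does one figure serve, whichever kind of energy is quoted? And how far does that figure move when the same structures are taken to other levels?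

A convention comes before any figure: the level is ωB97M-V/def2-TZVP//B3LYP-D3(BJ)/def2-SVP in the gas phase, the energies are given in electronic energy and a barrier is counted from the separated molecules, unless something else is named. The calculation gives the step a barrier of 6.9 kcal/mol in electronic energy above the separated molecules at ωB97M-V/def2-TZVP//B3LYP-D3(BJ)/def2-SVP in the gas phase.

Zero-point energy is the first term to enter, and it brings a barrier of 7.1 kcal/mol in electronic energy with zero-point energy above the separated molecules at ωB97M-V/def2-TZVP//B3LYP-D3(BJ)/def2-SVP in the gas phase. The enthalpy of activation is the enthalpy of the saddle point minus that of the starting molecules. For this kind of energy the step has a barrier of 6.9 kcal/mol in enthalpy above the separated molecules at ωB97M-V/def2-TZVP//B3LYP-D3(BJ)/def2-SVP in the gas phase. Free energy brings a barrier of 19.4 kcal/mol in free energy (harmonic, 1 atm) above the separated molecules at ωB97M-V/def2-TZVP//B3LYP-D3(BJ)/def2-SVP in the gas phase. A different treatment of the low modes brings a barrier of 20.4 kcal/mol in free energy (low modes after Grimme, 1 atm) above the separated molecules at ωB97M-V/def2-TZVP//B3LYP-D3(BJ)/def2-SVP in the gas phase. The standard state is the remaining choice, and it leads to a barrier of 17.6 kcal/mol in free energy (harmonic, 1 M) above the separated molecules at ωB97M-V/def2-TZVP//B3LYP-D3(BJ)/def2-SVP in the gas phase for the harmonic treatment. For the other treatment it leads to a barrier of 18.5 kcal/mol in free energy (low modes after Grimme, 1 M) above the separated molecules at ωB97M-V/def2-TZVP//B3LYP-D3(BJ)/def2-SVP in the gas phase. Seen from the level of the geometries, going from electronic energy to free energy (low modes after Grimme, 1 M) at B3LYP-D3(BJ)/def2-SVP in the gas phase raises the barrier, counted from the separated molecules, by 11.6 kcal/mol.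

The structures can also stay as they are while the method changes. Level after level on the same structures (the saddle point and the minima on both sides, from B3LYP-D3(BJ)/def2-SVP), the barrier in electronic energy above the separated molecules in the gas phase reads 2.2 kcal/mol at B3LYP-D3(BJ)/def2-SVP, 6.2 kcal/mol at B3LYP/6-31G(d), 2.6 kcal/mol at PBE0-D3(BJ)/def2-TZVP, 8.3 kcal/mol at ωB97X-D/def2-TZVP and 6.9 kcal/mol at ωB97M-V/def2-TZVP. Set against the level of the geometries, going from B3LYP-D3(BJ)/def2-SVP to B3LYP/6-31G(d)//B3LYP-D3(BJ)/def2-SVP, in electronic energy in the gas phase, raises the barrier, counted from the separated molecules, by 4.0 kcal/mol. The next comparison has the same form: going from B3LYP-D3(BJ)/def2-SVP to PBE0-D3(BJ)/def2-TZVP//B3LYP-D3(BJ)/def2-SVP, in electronic energy in the gas phase, moves the barrier, counted from the separated molecules, by 0.4 kcal/mol: the two values count as about the same. The third one completes the series: going from B3LYP-D3(BJ)/def2-SVP to ωB97X-D/def2-TZVP//B3LYP-D3(BJ)/def2-SVP, in electronic energy in the gas phase, raises the barrier, counted from the separated molecules, by 6.1 kcal/mol.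

The path leads on to the cyclobutenone. The geometry's own level gives a -80.2 kcal/mol reaction energy in electronic energy between the minima at the two ends of the path at B3LYP-D3(BJ)/def2-SVP in the gas phase. The step ends with a -82.5 kcal/mol reaction energy in electronic energy between the minima at the two ends of the path at ωB97M-V/def2-TZVP//B3LYP-D3(BJ)/def2-SVP in the gas phase.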